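What has to change in `CCO[C:5]1=[CH:2][CH:8]=[CH:7][C@@H:3]1[Si:4](C)(C)C>>CCO[C@@:5]1([Si:4](C)(C)C)[CH:2]=[CH:8][CH:7]=[CH:3]1`, and what barrier comes with that change?

The bond to be made is Si4-C5, and the bond to be broken is Si4-C3. As drawn, from left to right, this step is a [1,5]-sigmatropic shift of a silyl group around a cyclopentadiene ring. Let us go through the reactant patiently. It is a single molecule, and the product is an isomer of it: one molecule goes in, one molecule comes out, and the atoms are the same on both sides of the arrow. The ring of the reactant has five carbons, C5, C2, C8, C7 and C3, and a bond from C3 back to C5 closes it. Two double bonds stand in that ring, one between C5 and C2, the other between C8 and C7, while C2-C8 and C3-C7 are drawn as single bonds. C3 is the one ring carbon outside those double bonds. It carries a hydrogen and, through Si4, the trimethylsilyl group. Its ring neighbour C5 carries an ethoxy group through oxygen, and C2, C8 and C7 each carry one hydrogen. Si4 keeps its three methyl groups on both sides of the arrow, and the ethoxy group stays on C5. The double bonds of the ring change places in the same step: C5-C2 drops to a single bond, C8-C7 drops to a single bond, C2-C8 rises to a double bond, and C3-C7 rises to a double bond. New in the product is a saturated C5 that bears both the ethoxy group and the trimethylsilyl group, and a C3 that bears its hydrogen and stands in a double bond to C7.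

Both barriers are electronic energies in the gas phase, counted from the reactant at its lowest located minimum, on geometries from B3LYP-D3(BJ)/def2-SVP. 24.5 kcal/mol at B3LYP/def2-SVP, 22.7 kcal/mol at B3LYP-D3(BJ)/def2-SVP: this step's barrier moves by -1.8 kcal/mol between the two. For that change the class's median is -0.4 kcal/mol over 212 steps computed alike; eight of ten lie between -1.1 kcal/mol and +0.4 kcal/mol; this step lies under the lower end of that span. A small median move, -0.4 kcal/mol: on a next step of this class computed alike allow for 0.8 kcal/mol around the barrier at B3LYP/def2-SVP with the median added: so near the sum came to the barrier at B3LYP-D3(BJ)/def2-SVP in eight of ten or more of these steps. Tried on this step: 24.1 kcal/mol expected, 22.7 kcal/mol found at B3LYP-D3(BJ)/def2-SVP: off by 1.4 kcal/mol, outside the allowance.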